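Two reactions for these notes: `N/[CH:10]=[CH:11]\O.C=[CH:1][NH:9]N>>C=[CH:1][CH:11](O)[CH:10](N)[NH:9]N` is the first reaction and `C[CH:3]=[CH2:12].ON[C:14]1([NH2:8])C[CH2:7]1>>[H]/[N:8]=[C:14](\C[CH2:7][CH:3](C)[CH3:12])NO` is the second reaction. Where does the barrier of the amino-hydroxy alkene adding to the vinyl hydrazine stand against that of propene opening the aminocyclopropane, in electronic energy and then in free energy?

Start with the first reaction. The alkene `N/[CH:10]=[CH:11]\O` is a two-carbon unit: C10 carries an amino group, C11 carries a hydroxyl group, and each of these carbons also bears one hydrogen. The partner `C=[CH:1][NH:9]N` is a vinyl group on a hydrazine. C1 is the inner carbon of the vinyl group, its outer end is a methylene, and C1 is bonded to N9, which bears one hydrogen and is bonded to a terminal amino nitrogen. Every heavy atom here carries hydrogen at the start.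

Now the bonds. C1-N9 breaks. C1-C11 forms and N9-C10 forms, while C11-C10 drops to a single bond. The vinyl group has left N9 and sits on C11 in the product, and the hydrazine unit now hangs on C10 through N9. The reacting atoms C1, N9, C10 and C11 form a ring of four atoms at the transition state. The product is `C=[CH:1][CH:11](O)[CH:10](N)[NH:9]N`. C11 bears the hydroxyl group, the vinyl group and one hydrogen; C10 bears the amino group, N9 and one hydrogen. The double bond between C1 and its methylene end is still there in the product. New at the end is a chain of four carbons, running from that methylene end through C1 and C11 to C10.

On to the second reaction. The alkene `C[CH:3]=[CH2:12]` is propene: C3 carries the methyl group and C12 is the methylene end. The partner `ON[C:14]1([NH2:8])C[CH2:7]1` is a cyclopropane. C14 is the ring carbon with two substituents, an amino group with N8 and a hydroxyamino group; C7 is a ring methylene, and the third ring atom is an unlabelled methylene. H8 is one of the hydrogens on N8. Hydrogens sit on every heavy atom of the starting structures except C14.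

Here N8-H8 breaks and C12-H8 forms, which moves H8 from N8 to C12. C7-C14 breaks, and the cyclopropane ring opens. C3-C7 forms. C3-C12 drops to a single bond and C14-N8 rises to a double bond. The reacting atoms C12, H8, N8, C14, C7 and C3 form a ring of six atoms at the transition state. The product is `[H]/[N:8]=[C:14](\C[CH2:7][CH:3](C)[CH3:12])NO`, an open chain with the ring gone. C14 is double-bonded to N8, keeps its hydroxyamino group and carries the chain: the unlabelled methylene, then C7, then C3, which bears the old methyl group and C12, now a second methyl group.

Side by side, each reaction gives up the double bond of an alkene, and each forms a carbon-carbon bond at an alkene carbon. The first reaction breaks a carbon-nitrogen bond and forms another one. The second reaction keeps its carbon-nitrogen bonds, breaks a carbon-carbon bond of a ring, and moves a hydrogen from nitrogen to carbon. Put next to each other, one or more of the bonds that form or break in the second reaction end at a hydrogen atom, in the first reaction none does; both start from two molecules and end as one; the two are paired because their electronic barriers lie within 5.0 kcal/mol, their heavy atoms within three, they share no molecule and are not of one class.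

All barriers here stand at ωB97M-V/def2-TZVP on geometries from B3LYP-D3(BJ)/def2-SVP in the gas phase; each barrier is counted from the separated molecules. Temperature 298.15 K; zero-point and thermal terms from a frequency calculation at B3LYP-D3(BJ)/def2-SVP.

The barrier of the first reaction, kind by kind, in kcal/mol: 54.7 (electronic energy), 54.7 (with zero-point energy), 54.0 (enthalpy), 67.5 (free energy, harmonic, 1 atm), 65.6 (free energy, low modes after Grimme, 1 M).

For the second reaction, in kcal/mol: 56.1 in electronic energy, 54.4 with zero-point energy, 53.9 as an enthalpy, 66.4 as a free energy (harmonic, 1 atm), 64.9 as a free energy (low modes after Grimme, 1 M).

Moving the standard state from 1 atm to 1 M lowers both free-energy barriers by 1.9 kcal/mol at 298.15 K (RT ln 24.46): in each reaction two molecules become one saddle point. What is left of the last step once the standard state is set aside, about +0.1 in the first reaction and about +0.5 kcal/mol in the second, is the low modes' treatment after Grimme.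

In electronic energy the second reaction's barrier is the higher by 1.4 kcal/mol; in free energy (low modes after Grimme, 1 M) the two lie within 1.0 kcal/mol of each other: the gap has closed to within that mark. Zero-point energy changes the first reaction's barrier less the second's by +1.7, the step to enthalpy by -0.2, the step to free energy by +1.0 and the last step by -0.4 kcal/mol: +2.1 kcal/mol in all, from -1.4 kcal/mol in electronic energy to +0.7 kcal/mol in free energy (low modes after Grimme, 1 M); a plus raises the first reaction's barrier against the second's. The largest of the four parts is that of zero-point energy; that step leads in 57 of every 100 pairs of this kind (a hydrogen at the changing bonds in one reaction alone; both from two molecules to one) chosen as this one is, computed alike, in which one step leads at all. Adding zero-point energy moves the second reaction's barrier by -1.7 and the first reaction's by 0.0 kcal/mol: the second reaction's step is the lower.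

Back in the drawing of the second reaction, N8-H8 breaks, and it sits in the amino group on the ring carbon C14.

As drawn, the first reaction starts with eleven bonds to hydrogen, the second with fourteen. The first reaction has eleven modes above 2,500 cm-1 in the two separate molecules and eleven at the saddle point; the second has fourteen and thirteen; in both the first count equals the number of bonds to hydrogen atoms; the second reaction has one such mode fewer at its saddle point and one bond to hydrogen that breaks, N8-H8; the first reaction has none fewer and none that breaks. The first reaction's zero-point step has -0.7 from the modes above 2,500 cm-1 and +0.7 kcal/mol from all other modes together, the second's -5.2 and +3.5 kcal/mol: the part of the modes above 2,500 cm-1 is the lower in the second reaction. In this pair, as in 67 of 100 of its kind, the lower zero-point step is that of the reaction with a hydrogen among the atoms whose bonds form or break; here every pair of the kind is counted, whichever step leads, and only the two zero-point steps are compared. The modes above 2,500 cm-1 are the stretches of the bonds to hydrogen; in the second reaction the hydrogen whose bond breaks has no such stretch at the saddle point, and that stretch's zero-point energy comes off the barrier; the modes above 2,500 cm-1 put 4.5 kcal/mol between the two zero-point steps, and all other modes together close 2.8 kcal/mol of that gap again.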